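`COc1cccc(-c2cn[c:4]([N:9]=[N+:6]=[N-:8])[n:7]c2)c1`

What changes in this molecule when its azide closes up, and how far does the barrier depend on the kind of calculation?

Let us start from what the drawing shows, an azide group on C4 of a pyrimidine with the ring nitrogen N7 right beside it: `COc1cccc(-c2cn[c:4]([N:9]=[N+:6]=[N-:8])[n:7]c2)c1>>COc1cccc(-c2cn[c:4]3[n:9][n:6][n:8][n:7]3c2)c1`. As drawn, from left to right, this step is an azide-tetrazole ring closure.

The reactant has a pyrimidine core, a six-membered ring with two nitrogens. Both of those nitrogens flank the carbon that carries the azide. One of them is N7; the other bears no label and keeps its bonds. C4 carries no hydrogen, and its three neighbours are N9, N7 and that unlabelled nitrogen. The azide chain runs from N9, attached to C4, through the central N6, with its formal positive charge, to the end atom N8, with its formal negative charge. N7 has two neighbours in the reactant, C4 and a ring carbon that bears a hydrogen. The pyrimidine carbon opposite C4 carries the other substituent, a phenyl ring whose methoxy group stands meta to the link. That part of the molecule lies outside the labelled atoms.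

One bond forms and none breaks: N7-N8 forms, joining the end of the chain to the ring nitrogen. The product carries a new five-membered tetrazole ring fused to the six-membered pyrimidine ring, and it is drawn with no formal charges. N7 now bears N8 as a third neighbour, and C4-N9 gains double-bond character. N6-N8, the end bond of the azide, now lies inside the new ring.

Electronic energies in the gas phase, barriers from the reactant at its lowest located minimum; both levels on geometries from B3LYP-D3(BJ)/def2-SVP. This step's barrier reads 24.7 kcal/mol at B3LYP-D3(BJ)/def2-SVP and 24.5 kcal/mol at B3LYP-D3(BJ)/def2-TZVP, a move by -0.2 kcal/mol. In its class, 355 steps computed alike, the same change comes to -0.1 kcal/mol in the median and to between -0.5 kcal/mol and +0.7 kcal/mol in eight of ten: this step lies inside that span. A small median move, -0.1 kcal/mol: on a next step of this class computed alike allow for 0.8 kcal/mol around the barrier at B3LYP-D3(BJ)/def2-SVP with the median added: so near the sum came to the barrier at B3LYP-D3(BJ)/def2-TZVP in eight of ten or more of these steps. On this step itself 24.7 kcal/mol with the median added gives 24.6 kcal/mol, 0.1 kcal/mol from the 24.5 kcal/mol at B3LYP-D3(BJ)/def2-TZVP: within that allowance.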